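`C[C:5](C)=[CH:4][O:9][CH:6](CN)[CH3:7]`

Two methyl groups sit on C5, which is joined by a double bond to C4. C4 carries one hydrogen and the oxygen O9. On the other side of O9 stands C6, and C6 carries the methyl carbon C7 and an aminomethyl arm. The amine nitrogen stands one carbon away from C6 and takes no part in the bonds that change. As drawn, the step is `C[C:5](C)=[CH:4][O:9][CH:6](CN)[CH3:7]>>NC[CH:6]=[CH2:7].C[C:5]1(C)[O:9][CH2:4]1`. One molecule, `CC(C)=COC(C)CN`, gives two, `C=CCN` and `CC1(C)CO1`.

Two bonds form, C4-H7 and C5-O9, and two break, H7-C7 and O9-C6. C6-C7 rises to a double bond and C5-C4 drops to a single bond. So H7 moves from C7 over to C4, while O9 leaves C6 and closes onto C5. The oxygen-bearing product is a three-membered ring.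

The forecaster reasoned that the hydrogens on C7 are ordinary ones with no help from the amine arm on C6. It thought that nothing in the molecule was polarized enough to assist. The forecaster expected the overall change to go uphill, with the new ring on the product side. The forecaster expected an awkward transition state. The forecaster concluded that the barrier would stand above those of ordinary pericyclic hydrogen shifts. The forecaster reasoned that the hydrogen transfer to C4 would let O9 be pulled onto C5, so it expected C4-H7 to form earlier than C5-O9. The transition state should sit late, since the products should lie higher in energy and the ring closure should finish last. The forecaster pictured two stages on the path, with a hydrogen transfer through the saddle point and then an oxygen migration to close the ring.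

Now the path, from the reactant end. Throughout, energies are given in electronic energy at B3LYP-D3(BJ)/def2-SVP in the gas phase, unless something else is named, and a barrier is counted from the minimum at the reactant end of the path. Charges are IAO charges and bond orders are Wiberg bond orders in the IAO basis. The atoms to watch are H7, on its way from C7 to C4, and O9, between C6 and C5. 25% into the stretch of the path in which the bonds change, the electronic energy at B3LYP-D3(BJ)/def2-SVP in the gas phase stands at 72.1 kcal/mol above the minimum at the reactant end of the path; C4-H7 is 1.44 Å long (bond order 0.37), C5-O9 is 2.21 Å long (0.14), H7-C7 is 1.45 Å long (0.55), O9-C6 is 1.82 Å long (0.63).

Where does the transition state lie? The transition state lies at 41% of the stretch of the path in which the bonds change. The blind forecast that the transition state would be late holds: judged by how far the bond changes have come at the transition state, 61% on average (under 40% early, over 60% late), the transition state is late; the per cent of the stretch says where it lies on the way, which is another measure.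

How high does the saddle point stand? The calculation gives a barrier in electronic energy above the minimum at the reactant end of the path at ωB97M-V/def2-TZVP//B3LYP-D3(BJ)/def2-SVP in the gas phase that comes to 89.4 kcal/mol. The path itself carries a barrier in electronic energy above the minimum at the reactant end of the path at B3LYP-D3(BJ)/def2-SVP in the gas phase that comes to 81.9 kcal/mol. The blind forecast of 58.0 kcal/mol for the barrier in electronic energy above the minimum at the reactant end of the path at B3LYP-D3(BJ)/def2-SVP in the gas phase came out 23.9 kcal/mol too low.

Do the bonds change in one go or one after the other? The blind forecast that the path would run in two stages does not hold: along the path the bonds change in one stage. On the sequence of the two new bonds, the forecast that C4-H7 would change before C5-O9 along the path holds: along the path C4-H7 changes before C5-O9. In numbers, C4-H7 is half changed at 28% of the stretch of the path in which the bonds change, and C5-O9 is half changed at 57% of that stretch. On the hydrogen's side, along the path H7-C7 and C4-H7 change together. On the oxygen's side, along the path C5-O9 lags behind O9-C6.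

Back to O9 and its two carbons, C6 and C5: 98% into the stretch of the path in which the bonds change, the electronic energy at B3LYP-D3(BJ)/def2-SVP in the gas phase stands at 54.2 kcal/mol above the minimum at the reactant end of the path; C4-H7 is 1.10 Å long (bond order 0.91), C5-O9 is 1.66 Å long (0.80), H7-C7 is 2.07 Å long (0.03), O9-C6 is 2.61 Å long (0.03). The point at 98% of that stretch is not the path's end: its energy stands 27.5 kcal/mol above the minimum at the product end of the path. The reaction has a reaction energy of 26.7 kcal/mol in electronic energy between the minima at the two ends of the path at B3LYP-D3(BJ)/def2-SVP in the gas phase.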